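How high is the barrier of this step, and how far does the number differ from one level of theory to the next?

A good place to begin is the drawing itself: `Br[C:8]#[CH:4].Br[B:3](Br)[Br:2]>>Br/[C:8](=[CH:4]/[Br:2])[B:3](Br)Br`. In the alkyne, C8 carries a bromine and C4 carries a hydrogen, with a triple bond between them. Boron, B3, carries three bromines. On the right, C8 still has its bromine and is now bonded to B3 as well, while C4 still has its hydrogen and now also holds a bromine that came from boron. So two bonds form, C8-B3 and C4-Br2, and one breaks, B3-Br2. The link between C8 and C4 is drawn triple on the left and double on the right.

The step drawn here, read from left to right, is a haloboration of an alkyne, boron and the halogen adding to one side over four centres.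

The saddle point and the minima on both sides were optimised at B3LYP-D3(BJ)/def2-SVP, and each other level is a single-point calculation on those geometries. That leaves two questions open. How high is the barrier at each level? And how large is the shift at each level, counted from the level of the geometry?

A word on convention: energies are given in electronic energy at B3LYP-D3(BJ)/def2-SVP in the gas phase, unless something else is named, and a barrier is counted from the separated molecules. For the level of the geometry, the calculation gives a barrier of 14.0 kcal/mol in electronic energy above the separated molecules at B3LYP-D3(BJ)/def2-SVP in the gas phase.

Now change the functional and keep the basis set, and the step has a barrier of 12.0 kcal/mol in electronic energy above the separated molecules at PBE0-D3(BJ)/def2-SVP//B3LYP-D3(BJ)/def2-SVP in the gas phase. A further functional on that basis set gives a barrier of 18.0 kcal/mol in electronic energy above the separated molecules at ωB97X-D/def2-SVP//B3LYP-D3(BJ)/def2-SVP in the gas phase. The remaining level has its own functional and its own basis set, and with them the calculation arrives at a barrier of 16.0 kcal/mol in electronic energy above the separated molecules at ωB97M-V/def2-TZVP//B3LYP-D3(BJ)/def2-SVP in the gas phase.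

What about the whole step, from one side of the drawing to the other? The level of the geometry gives a reaction energy of -30.5 kcal/mol in electronic energy between the separate, relaxed molecules of the two sides at B3LYP-D3(BJ)/def2-SVP in the gas phase. In the same sequence of levels, the next value is a reaction energy of -32.3 kcal/mol in electronic energy between the separate, relaxed molecules of the two sides at PBE0-D3(BJ)/def2-SVP//B3LYP-D3(BJ)/def2-SVP in the gas phase. Then comes a reaction energy of -29.1 kcal/mol in electronic energy between the separate, relaxed molecules of the two sides at ωB97X-D/def2-SVP//B3LYP-D3(BJ)/def2-SVP in the gas phase. The remaining value is a reaction energy of -26.6 kcal/mol in electronic energy between the separate, relaxed molecules of the two sides at ωB97M-V/def2-TZVP//B3LYP-D3(BJ)/def2-SVP in the gas phase.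

That brings us back to your second question, taken one level at a time against the level of the geometry. To begin with, in electronic energy in the gas phase, the change from B3LYP-D3(BJ)/def2-SVP to PBE0-D3(BJ)/def2-SVP//B3LYP-D3(BJ)/def2-SVP lowers the barrier, counted from the separated molecules, by 2.0 kcal/mol. Next, in electronic energy in the gas phase, the change from B3LYP-D3(BJ)/def2-SVP to ωB97X-D/def2-SVP//B3LYP-D3(BJ)/def2-SVP raises the barrier, counted from the separated molecules, by 4.0 kcal/mol. Finally, in electronic energy in the gas phase, the change from B3LYP-D3(BJ)/def2-SVP to ωB97M-V/def2-TZVP//B3LYP-D3(BJ)/def2-SVP raises the barrier, counted from the separated molecules, by 2.0 kcal/mol.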